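Notes to self on the formaldehyde-loss step of `CC(C=O)CC(=O)CO`. What the forecaster could see: the drawn structures, the list of changing bonds, the method and the medium. What it could not see: any energy, any length, any bond order from the calculation.

The structures first. The labelled reaction is `CC(C[C:5](=[O:8])[CH2:3][OH:4])[CH:2]=[O:9]>>CC1C[C:5]2([OH:8])[O:9][CH:2]12.[O:4]=[CH2:3]`. The reactant carries a ketone at C5 with oxygen O8, a hydroxymethyl group at C3 with O4 and H4, and an aldehyde at C2 with O9 at the other end of a saturated chain. H4 leaves the hydroxyl oxygen, meaning O4-H4 breaks, and O8-H4 forms. C3-C5 breaks, and C3 departs with O4 as `C=O`. C5-C2 forms and C5-O9 forms. The other product is `CC1CC2(O)OC12`, in which a three-membered ring holding an oxygen shares an edge with a four-membered carbon ring.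

Now the reasoning from the structures alone. The forecaster pictured the step as an extrusion of formaldehyde joined to a ring-forming addition. It reasoned that C5 would be left as a carbene-like centre, because the hydrogen ends on oxygen and not on carbon. That centre was expected to add across the aldehyde group in the same motion. The forecaster judged that the surrounding groups should offer no help to the developing centre beyond the hydroxyl group arriving on it. It reasoned that the flexible chain would have to bring the aldehyde back toward C5 at some cost. Cutting a carbon-carbon bond while closing two small rings was expected to be costly, so the forecaster thought the barrier should lie above the usual range for pericyclic steps. The product was expected to lie above the reactant in energy, and the forecaster inferred that this would pull the transition state toward the product side. For the proton, the forecaster pictured H4 roughly midway but leaning toward O8, so that O4-H4 should be stretched beyond a normal hydroxyl bond and O8-H4 should be the shorter of the two distances.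

On to the calculation, geometry before energy. The saddle point has a single imaginary frequency of 656i cm-1. The proton comes up next in these notes. On the receiving side, the optimised structure has O8-H4 measuring 1.02 Å at the transition state; the forecast of 1.15 Å for O8-H4 came out 0.13 Å too long, which counts as a hit. On the side the proton leaves, the starting value is O4-H4 measuring 0.97 Å at the reactant end of the path, and the saddle point shows O4-H4 measuring 1.60 Å at the transition state. The forecast of 1.25 Å for O4-H4 came out 0.35 Å too short.

The heavy-atom bonds are next. At the saddle point I find C3-C5 measuring 1.99 Å, C5-C2 measuring 1.89 Å and C5-O9 measuring 1.54 Å. A convention to remember for what comes now: charges are IAO charges and bond orders are Wiberg bond orders in the IAO basis, at B3LYP-D3(BJ)/def2-SVP. For the proton pair, O4-H4 stands at 91% of its change in bond order at the transition state, and O8-H4 stands at 89% of its change in bond order. For the carbon skeleton, C3-C5 stands at 57% of its change in bond order, and C5-C2 stands at 48% of its change in bond order. The ring oxygen gets its own line: C5-O9 stands at 81% of its change in bond order. On sequence, along the path C3-C5 lags behind O4-H4, and along the path C5-C2 lags behind C5-O9. The motion at the saddle point is worth noting as well: C3-C5 makes up 47% of the stretching of the several forming and breaking bonds in the imaginary mode, and C5-C2 makes up 39% of the stretching of the several forming and breaking bonds in the imaginary mode. Over the whole set, on average the several forming and breaking bonds stand at 73% of their change in bond order at the transition state. Regarding the position of the saddle point, the blind forecast that the transition state would be late holds: the transition state is late.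

Energies close these notes. The convention: barriers are counted from the minimum at the reactant end of the path; unless something else is named they are given in electronic energy, in the gas phase, at ωB97M-V/def2-TZVP//B3LYP-D3(BJ)/def2-SVP. Between the ends of the path the calculation gives a reaction energy in electronic energy between the minima at the two ends of the path at ωB97M-V/def2-TZVP//B3LYP-D3(BJ)/def2-SVP in the gas phase that comes to 49.9 kcal/mol. The climb itself comes out as a barrier in electronic energy above the minimum at the reactant end of the path at ωB97M-V/def2-TZVP//B3LYP-D3(BJ)/def2-SVP in the gas phase that comes to 99.2 kcal/mol. As for that number, the blind forecast of 62.0 kcal/mol for the barrier in electronic energy above the minimum at the reactant end of the path at ωB97M-V/def2-TZVP//B3LYP-D3(BJ)/def2-SVP in the gas phase came out 37.2 kcal/mol too low.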